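I start with what is drawn. The diene is `[CH2:8]=[CH:5][C:9](=[CH2:7])C`. A methyl group sits on C9, next to the methylene end C7. The other methylene end is C8, attached to C5. The second molecule is `[CH2:4]=[CH:1]C(=O)C(F)(F)F`. Its alkene is C1 and C4, and C1 bears the carbonyl carbon, which in turn carries the trifluoromethyl group. Two bonds form: C8-C1 closes and C7-C4 closes. C5-C9 rises to a double bond, while C5-C8, C7-C9 and C1-C4 drop from double to single bonds. The product `CC1=CC[C@@H](C(=O)C(F)(F)F)CC1` holds a ring of six carbons.

Now the expectation. The forecaster reasoned that the methyl group would push electron density toward C7. It reasoned that the trifluoromethyl ketone would leave C4 strongly electrophilic. The forecaster concluded that this polarised match should bring the barrier down against an unactivated pair. For the reaction energy, the forecaster argued that trading two pi bonds for two sigma bonds should release the amount usual for such ring closures.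

I need a convention before any energy: the level is ωB97M-V/def2-TZVP//B3LYP-D3(BJ)/def2-SVP in the gas phase and the energies are given in electronic energy, unless something else is named; a barrier is counted from the separated molecules. For this saddle point, endo and with the ketone's carbonyl group s-cis to the C1-C4 double bond, I take from the calculation a barrier of 11.1 kcal/mol in electronic energy above the separated molecules at ωB97M-V/def2-TZVP//B3LYP-D3(BJ)/def2-SVP in the gas phase. The blind forecast of 13.0 kcal/mol for the barrier in electronic energy above the separated molecules at ωB97M-V/def2-TZVP//B3LYP-D3(BJ)/def2-SVP in the gas phase came out 1.9 kcal/mol too high, which counts as a hit. On the energy of the whole step: the blind forecast of -38.0 kcal/mol for the reaction energy in electronic energy between the separate, relaxed molecules of the two sides at ωB97M-V/def2-TZVP//B3LYP-D3(BJ)/def2-SVP in the gas phase came out 9.3 kcal/mol too high.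

That was bare electronic energy. Next kind. Zero-point energy is the vibrational energy that a molecule keeps even in its lowest state. Adding it, I get a barrier of 12.7 kcal/mol in electronic energy with zero-point energy above the separated molecules at ωB97M-V/def2-TZVP//B3LYP-D3(BJ)/def2-SVP in the gas phase. I move on to enthalpy and find a barrier of 12.0 kcal/mol in enthalpy above the separated molecules at ωB97M-V/def2-TZVP//B3LYP-D3(BJ)/def2-SVP in the gas phase. Then free energy, and the same saddle point now carries a barrier of 25.9 kcal/mol in free energy (harmonic, 1 atm) above the separated molecules at ωB97M-V/def2-TZVP//B3LYP-D3(BJ)/def2-SVP in the gas phase. I change the treatment of the low modes and read a barrier of 26.6 kcal/mol in free energy (low modes after Grimme, 1 atm) above the separated molecules at ωB97M-V/def2-TZVP//B3LYP-D3(BJ)/def2-SVP in the gas phase. I change the standard state as well, which leaves a barrier of 24.7 kcal/mol in free energy (low modes after Grimme, 1 M) above the separated molecules at ωB97M-V/def2-TZVP//B3LYP-D3(BJ)/def2-SVP in the gas phase.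

Last question: from where do I count? I move the starting point, and the computed result is a barrier of 13.1 kcal/mol in electronic energy above the complex of the two partners at ωB97M-V/def2-TZVP//B3LYP-D3(BJ)/def2-SVP in the gas phase. With low modes treated and that same zero, it is a barrier of 15.5 kcal/mol in free energy (low modes after Grimme, 1 atm) above the complex of the two partners at ωB97M-V/def2-TZVP//B3LYP-D3(BJ)/def2-SVP in the gas phase. How far apart do the two zeros lie at the level of the geometry? There, counted from the complex of the two partners the barrier in electronic energy at B3LYP-D3(BJ)/def2-SVP in the gas phase is 4.9 kcal/mol higher than counted from the separated molecules. One caution: in a basis of this size each partner borrows the other's basis functions once the two are close, which lowers the complex and the transition state by a few kcal/mol against the separated molecules (basis-set superposition).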